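`CC[C@@H:6]([CH2:9]CC#N)[N+:2](C)(C)[O-:7]`

What becomes of the bonds H9-O7, H9-C9 and C6-N2 in `CC[C@@H:6]([CH2:9]CC#N)[N+:2](C)(C)[O-:7]>>CC/[CH:6]=[CH:9]\CC#N.C[N:2](C)[OH:7]`?

The step drawn here, read from left to right, is a Cope elimination.

The reactant is an amine oxide. N2 carries a positive formal charge and two methyl groups, and it is bonded to C6 and to O7, which carries a negative formal charge. C6 is a stereocentre with one hydrogen, an ethyl group, N2 and C9. C9 is a methylene carbon holding H9 and a second hydrogen, and its remaining bond runs to a further methylene carbon that bears the cyano group. H9 passes from C9 to O7: H9-C9 breaks and H9-O7 forms. C6-N2 breaks as well, and N2 departs with its two methyl groups and O7 as neutral dimethylhydroxylamine. C9-C6 rises to a double bond. The other product is a neutral alkene nitrile, with a hydrogen on each of C6 and C9. As drawn, its ethyl group on C6 and its cyanomethyl group on C9 stand cis across that double bond.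

Barriers are told in electronic energy, at B3LYP-D3(BJ)/def2-SVP; the geometries are those optimised in the gas phase, and a solvent model enters by single-point energies on them; as its zero a barrier has the reactant at its lowest located minimum. This step's barrier stands at 21.7 kcal/mol in a conductor-like polarizable continuum model of acetonitrile and at 20.6 kcal/mol in the SMD (solvation model based on density) continuum model of acetonitrile, and the shift is -1.1 kcal/mol. With 77 steps of this class counted, the shift of the barrier has -1.2 kcal/mol as its median and -1.6 kcal/mol to -0.8 kcal/mol as the span of eight in ten; this step, itself not counted, lies within that span. Where a further step of this class comes in, the class's rule gives that step's barrier in the SMD model of acetonitrile as the one in the conductor-like model of acetonitrile less 1.2 kcal/mol, plus or minus 0.4 kcal/mol, the span's greatest distance from the median; no error of a continuum model is in that margin, only the spread of the shift. This step's barrier by the rule is 21.7 kcal/mol less 1.2 kcal/mol, which is 20.5 kcal/mol; the calculation in the SMD model of acetonitrile gives 20.6 kcal/mol, a distance of 0.1 kcal/mol, inside the margin; the barrier in the conductor-like model of acetonitrile, left as it is, lies 1.1 kcal/mol from the value computed in the SMD model of acetonitrile. On the same geometries the more reliable ωB97M-V/def2-TZVP puts this step's gas-phase barrier 10.0 kcal/mol higher than B3LYP-D3(BJ)/def2-SVP does.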